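I read the drawing before anything else. The reactant is `C[C@@H]1C[C@@]1(O)OC#N`, and with labels it is `C[C@@H:5]1C[C@@:2]1(O)[O:4][C:6]#N`. It holds a three-membered carbon ring. C5 is one ring carbon and carries a methyl group. C2 is another ring carbon. It carries a hydroxyl group and the oxygen O4. O4 is bonded to C6, the carbon of a cyano group. The third ring carbon is a methylene and has no label.

Now the product, `C[C@H:5](C[C:2](O)=[O:4])[C:6]#N`. The small ring is gone. C5 bears the cyano group directly. C2 is the carbon of a carboxylic acid group, with O4 as its doubly bonded oxygen.

I list what changes. C5-C2 breaks. C6-O4 breaks. C5-C6 forms. C2-O4 rises to a double bond. The four atoms C5, C2, O4 and C6 make a ring of four at the saddle point. I commit to that frame and go on.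

What would one expect from the structures alone? The forecaster reasoned that a four-centre shift is geometrically awkward and should cost energy. It reasoned that opening the small ring and making an acid carbonyl should pull the other way. The forecaster thought that O4 wants to become a carbonyl oxygen, so the cyano carbon should have left O4 to a large extent. The forecaster expected that the cyano carbon would hover over the opening ring. The forecaster therefore expected C6-O4 to be further along than C5-C6. The barrier was expected to come from weighing the awkward shape against the two driving forces.

Now the saddle point itself. How long are the three bonds there? The calculation gives lengths of 1.97 Å for C5-C2 and 1.42 Å for C6-O4 and 1.99 Å for C5-C6 at the transition state. On the bond from oxygen to the cyano carbon: the forecast of 1.85 Å for C6-O4 came out 0.43 Å too long. On the new carbon-carbon bond: the forecast of 2.15 Å for C5-C6 came out 0.16 Å too long.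

Lengths alone do not tell me how far each bond has come. I need bond orders, and I fix what they mean: bond orders are Wiberg bond orders in the IAO basis and charges are IAO charges, at B3LYP-D3(BJ)/def2-SVP on the data set's geometries. For the ring bond the calculation says that C5-C2 has made 66% of its change in bond order at the transition state. For the other two it says that C6-O4 has made 28% of its change in bond order, and C5-C6 has made 41% of its change in bond order. I set the ring bond beside the oxygen bond: the bond order of C5-C2 at the transition state, 0.33, is smaller than that of C6-O4, 0.85. The calculation adds that at the transition state, C6-O4 is less advanced than C5-C2, and that C5-C2 is further along than C5-C6 at the transition state. On the pair that the cyano carbon shares: the blind forecast that C6-O4 would be further along than C5-C6 at the transition state is one that the numbers lean against: they put C5-C6 ahead, though not by enough on every measure for a firm call.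

What about C2-O4? The calculation finds a bond order of 1.07 for C2-O4 at the transition state.

Where does the charge sit across the opening ring bond? The calculation puts -0.23 e on C5 and 0.54 e on C2.

Where does the saddle point stand between the two sides? The calculation says that on average the three forming and breaking bonds stand at 45% of their change in bond order, and the transition state is central.

Only now do I ask about energy. One convention comes before any value: unless something else is named, an energy here is an electronic energy at B3LYP-D3/TZVP in the gas phase, and a barrier is counted from the reactant as the data set optimised it on its own. The RGD1 data set gives the energies, at B3LYP-D3/TZVP; ours, on the set's geometries, are the bond orders and charges, at B3LYP-D3(BJ)/def2-SVP; the set assigned the saddle point to this reaction with a trained classifier, and it reports no path followed from it at a DFT level. The data set lists this step in the opposite direction: the side told here as the reactant is the one that it lists as the product, and the barrier told here is counted from the data set's own energies of the saddle point and of that side.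

How high is the climb? The calculation gives a barrier in electronic energy at B3LYP-D3/TZVP in the gas phase (above the reactant as the data set optimised it on its own) that comes to 63.7 kcal/mol. On the height of the barrier: the blind forecast of 32.0 kcal/mol for the barrier in electronic energy at B3LYP-D3/TZVP in the gas phase (above the reactant as the data set optimised it on its own) came out 31.7 kcal/mol too low.

How do the two sides compare? The calculation gives a reaction energy of -55.8 kcal/mol in electronic energy at B3LYP-D3/TZVP in the gas phase (between the molecules of the two sides, each as the data set optimised it on its own).

And the way back? The calculation gives a 119.5 kcal/mol reverse barrier in electronic energy at B3LYP-D3/TZVP in the gas phase (above the product as the data set optimised it on its own).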